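In the reaction `CC(=O)c1ccc([C@H:7]2[CH:6]=[CH:4][CH2:5][S@@:8](=O)[O:9]2)cc1>>CC(=O)c1ccc(/[CH:7]=[CH:6]/[CH:4]=[CH2:5])cc1.O=[S:8]=[O:9]`, the bonds that have to be broken are C5-S8 and C7-O9, and no bond forms between atoms that were unbonded in the reactant. The step drawn here, read from left to right, is a retro-hetero-Diels-Alder loss of sulfur dioxide from a sultine to a diene. The reactant is a single molecule built on a six-membered ring of C7, C6, C4, C5, S8 and O9. C7 is a stereocentre: it bears one hydrogen and a benzene ring, and it is bonded to O9 and C6 within the ring. The benzene ring carries an acetyl group at the position para to C7, and neither the benzene ring nor the acetyl group has a bond on the list of changes. C6 and C4 each bear one hydrogen and share the only carbon-carbon double bond of the six-membered ring. C5 is a methylene carbon between C4 and S8. S8 is a second stereocentre: it bears an exocyclic oxygen through a double bond and is singly bonded to O9 and C5. Breaking C5-S8 and C7-O9 opens the ring at two places and gives two separate molecules. C5-C4 rises to a double bond, C6-C7 rises to a double bond, C4-C6 drops to a single bond, and O9-S8 rises to a double bond. In the new organic molecule, C7 bears the benzene ring and one hydrogen on a trans double bond, and C5 is a terminal methylene end. S8 now bears two doubly bonded oxygens, O9 and the exocyclic oxygen of the reactant. Electronic energies in the gas phase, barriers from the reactant at its lowest located minimum; both levels on geometries from B3LYP-D3(BJ)/def2-SVP. This step's barrier is 20.1 kcal/mol at M06-2X/def2-TZVP and 20.0 kcal/mol at ωB97M-V/def2-TZVP: it moves by -0.1 kcal/mol. Eight of ten of the 78 steps of its class computed alike show a move between -0.9 kcal/mol and +0.5 kcal/mol, with a median of -0.1 kcal/mol: this step lies inside that span. The class's median move, -0.1 kcal/mol, is small: what counts on a next step of this class computed alike is the allowance: the barrier at M06-2X/def2-TZVP with the median added came within 0.8 kcal/mol of the barrier at ωB97M-V/def2-TZVP in eight of ten or more of these steps. Held against this step: the sum, 20.0 kcal/mol, lies 0.0 kcal/mol from the barrier at ωB97M-V/def2-TZVP, 20.0 kcal/mol: inside the allowance.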